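`C[C:3](=[C:9]=N)/[CH:5]=[CH:6]\O`

Which bonds have to be made and broken here: C6-C9, C3-C9, C3-C5, C6-C5? You read them off the reaction as drawn, `C[C:3](=[C:9]=N)/[CH:5]=[CH:6]\O>>[H]/N=[C:9]1/[C:3](C)=[CH:5][CH:6]1O`. A class here gathers steps in which the same bonds change; in this step a carbon-carbon bond forms, a carbon-carbon single bond becomes a double bond and two carbon-carbon double bonds become single bonds; its fellow members are steps that start from one molecule, from a public data set, recomputed here. In the steps of one class the same bonds change and the same ones share an atom; the members have at most 10 non-hydrogen atoms.

Now look at the reactant with me. What is it? It is one open chain, a ketenimine joined to an alkene. C9 stands between two double bonds, one to C3 and one to a nitrogen that carries a single hydrogen. C3 bears a methyl group and is tied by a single bond to C5. C5 has one hydrogen and a double bond to C6, and C6 bears one hydrogen and a hydroxyl group. Where does the new bond go? C6-C9 forms between the two ends of the chain of four carbons. C3-C9 drops to a single bond, C3-C5 rises to a double bond and C6-C5 drops to a single bond. And what do you get? You get a four-membered carbon ring whose double bond lies between C3 and C5. Its carbon C9 bears a double bond to nitrogen outside the ring, and C6 bears the hydroxyl group and a hydrogen.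

Geometries from B3LYP-D3(BJ)/def2-SVP; on them electronic energies in the gas phase, barriers from the minimum at the reactant end of the path. Between B3LYP-D3(BJ)/def2-SVP and ωB97M-V/def2-TZVP this step's barrier moves by +0.7 kcal/mol: from 41.7 kcal/mol to 42.4 kcal/mol. Eight of ten of the 388 steps of its class computed alike show a move between -0.1 kcal/mol and +2.5 kcal/mol, with a median of +1.2 kcal/mol: this step lies inside that span. The class's median move, +1.2 kcal/mol, is smaller than the allowance, so it is the allowance that counts; take the barrier at B3LYP-D3(BJ)/def2-SVP of a next step computed alike and add the median of its class; the barrier at ωB97M-V/def2-TZVP should lie within 1.3 kcal/mol of that: in the class itself that held for eight of ten or more of the steps. With nothing added this step's barriers at B3LYP-D3(BJ)/def2-SVP and at ωB97M-V/def2-TZVP lie 0.7 kcal/mol apart; with the median added the sum reads 42.9 kcal/mol and misses by 0.5 kcal/mol: within the allowance. This step is one of the 388 steps counted.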